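Start with what is drawn. In `[CH2:2]=[N+:1]=[N-:3]` the carbon C2 carries two hydrogens and is joined to the central nitrogen N1, with the terminal nitrogen N3 beyond it. In `[CH2:9]=[C:6](C)OCC` the double bond runs between C6 and C9, and its two ends look quite different. C6 bears the ethoxy group and a methyl group, while C9 is a bare methylene end. The alkene thus offers one carbon with groups on it and one with only hydrogens, and the diazo compound offers a carbon end and a nitrogen end.

The two can join in two ways, and each ends in a ring of five atoms holding both nitrogens. On the substituted carbon at carbon path, `[CH2:2]=[N+:1]=[N-:3].CCO[C:6](C)=[CH2:9]>>CCO[C@:6]1(C)[CH2:2][N:1]=[N:3][CH2:9]1`, C2-C6 and N3-C9 form, and the ring carbon with the ethoxy group ends up between two methylene carbons. On the substituted carbon at nitrogen path, `[CH2:2]=[N+:1]=[N-:3].CCO[C:6](C)=[CH2:9]>>CCO[C@:6]1(C)[N:3]=[N:1][CH2:2][CH2:9]1`, C2-C9 and N3-C6 form, and the ring carbon with the ethoxy group ends up bonded to N3.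

From the structures alone, one would ask which ends should pair up. The forecaster reasoned that C9 would be the nucleophilic carbon of the alkene. It reasoned that C6 could carry positive character with help from the ethoxy oxygen and the methyl group. The forecaster thought that a bond from C2 to C9 would join the two most reactive carbons. It argued that nitrogen would be a small partner for the substituted C6. In the rival pairing C2 would have to attack the substituted C6, and that pairing should leave charge on the wrong atoms. The forecaster expected that the substituted carbon at nitrogen path would have the lower barrier.

What follows is electronic energy at ωB97M-V/def2-TZVP on geometries from B3LYP-D3(BJ)/def2-SVP in the gas phase wherever nothing else is named, with each barrier counted from the separated molecules. The blind forecast that the substituted carbon at nitrogen path would have the lower barrier does not hold: the barrier in electronic energy above the separated molecules at ωB97M-V/def2-TZVP//B3LYP-D3(BJ)/def2-SVP in the gas phase on the substituted carbon at nitrogen path, 23.5 kcal/mol, and that on the substituted carbon at carbon path, 24.2 kcal/mol, are about the same.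

Now the transition states, where the reacting atoms on each path form a ring of five atoms. Bond orders are Wiberg bond orders in the IAO basis, at B3LYP-D3(BJ)/def2-SVP. For the pairing that puts C2 on C6, C2-C6 stands at 39% of its change in bond order at the transition state of the substituted carbon at carbon path, and N3-C9 stands at 34% of its change in bond order. For the pairing that puts C2 on C9, C2-C9 stands at 36% of its change in bond order at the transition state of the substituted carbon at nitrogen path, and N3-C6 stands at 26% of its change in bond order.

With both structures in view, the gap between the two barriers comes next. The barrier in electronic energy above the separated molecules at ωB97M-V/def2-TZVP//B3LYP-D3(BJ)/def2-SVP in the gas phase of the substituted carbon at carbon path and that of the substituted carbon at nitrogen path lie 0.7 kcal/mol apart, which counts as about the same. In the calculation, the substituted carbon at nitrogen path and the substituted carbon at carbon path lie too close to name a winner.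

What sets the two transition states apart? The first question is how much bonding has happened at each. The mean share of their change in bond order that the two forming bonds have made at the transition state of the substituted carbon at nitrogen path, 31%, and that at the transition state of the substituted carbon at carbon path, 36%, are about the same, and the transition state is early in both paths. The balance between the two new bonds is the next question. The synchronicity at the transition state of the substituted carbon at nitrogen path, 0.84, is smaller than that at the transition state of the substituted carbon at carbon path, 0.94.

Then the two rings themselves. The reaction energy in electronic energy between the separate, relaxed molecules of the two sides at ωB97M-V/def2-TZVP//B3LYP-D3(BJ)/def2-SVP in the gas phase on the substituted carbon at carbon path, -32.4 kcal/mol, is higher than that on the substituted carbon at nitrogen path, -36.2 kcal/mol. A second look at the barriers comes from the method behind the geometries: the barrier in electronic energy above the separated molecules at B3LYP-D3(BJ)/def2-SVP in the gas phase on the substituted carbon at carbon path, 20.3 kcal/mol, is higher than that on the substituted carbon at nitrogen path, 18.8 kcal/mol.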